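`CC[c:3]1[n:8][n:1][cH:5][n:10][n:4]1.C[C:7]#[CH:9]`

C3-C7 and C5-C9 are the bonds that have to be made in `CC[c:3]1[n:8][n:1][cH:5][n:10][n:4]1.C[C:7]#[CH:9]>>CC[C@@:3]12[N:8]=[N:1][C@@H:5]([N:10]=[N:4]1)[CH:9]=[C:7]2C`.

As drawn, from left to right, this step is a Diels-Alder reaction of an azine with an alkyne.

What are the molecules on the left? The azine `CC[c:3]1[n:8][n:1][cH:5][n:10][n:4]1` is a six-membered ring of two carbons, C3 and C5, and four nitrogens, N1, N4, N8 and N10. The alkyne `[CH:9]#[C:7]C` is propyne, with its triple bond between C7 and C9.

What sits at the reacting atoms? C3 carries an ethyl group and C5 a hydrogen; C7 carries a methyl group and C9 a hydrogen. The new bonds pair the carbon bearing the ethyl group with the carbon bearing the methyl group, and the two carbons bearing hydrogen with each other.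

What stands on the right? The one product, `CC[C@:3]12[N:8]=[N:1][C@H:5]([CH:9]=[C:7]1C)[N:10]=[N:4]2`, is a bicycle. C3 and C5 are its bridgeheads, and three two-atom bridges join them: N8-N1, N4-N10 and C7-C9.

Which bonds are gone? As drawn, no link between two atoms is lost, and the remaining changes are changes of bond order. C7-C9 drops from a triple to a double bond. N8-N1 and N4-N10 each rise to a double bond. C3-N4, C3-N8, N1-C5 and N10-C5 each drop to a single bond.

The two reaction energies told here are taken between the separate, relaxed molecules of the two sides, as the product side's energy less the reactant side's; energies, geometries and harmonic frequencies alike come from B3LYP-D3(BJ)/def2-SVP, gas phase; the class is one in which two molecules become one; ideal gases, 1 atm for each species, 298.15 K: so the free energies are defined; the entropy term is the step's change of entropy times minus the temperature, and entropy that is lost gives that term a plus sign.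

This step's reaction energy: -39.3 kcal/mol in electronic energy, -21.8 kcal/mol in free energy; the correction is +17.5 kcal/mol.

+15.3 kcal/mol is the entropy term by itself: two freely moving molecules have become one, which trades translation and rotation for vibration; zero-point energy and thermal enthalpy make up the other +2.2 kcal/mol of the correction.

Leaving the class aside and counting all 30,148 computed steps in which two molecules become one, none larger than 28 non-hydrogen atoms, +18.1 kcal/mol is the median correction, and from +16.0 kcal/mol to +19.8 kcal/mol lie four in five; where no class is known, the rule by the count of molecules serves: add 18.1 kcal/mol to the electronic reaction energy and keep a margin of 2.1 kcal/mol. That margin comes from the classes counted, most of them cycloadditions, and does not hold for every class: many steps that join two molecules add only about 15 kcal/mol.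

Counting this class alone, 182 steps give a median correction of +17.7 kcal/mol, four in five between +15.7 kcal/mol and +19.3 kcal/mol; this step lies inside that range.

The class's rule gives a further step's reaction energy in free energy as its electronic reaction energy plus 17.7 kcal/mol, and its margin is 2.0 kcal/mol, and at least four in five of the counted corrections lie that near the median; it is the correction's spread that the margin measures: how accurate the reaction energy is at this level is another matter.

On this step, by the count of molecules alone, -39.3 kcal/mol plus 18.1 kcal/mol gives -21.2 kcal/mol, which lies 0.6 kcal/mol from the computed -21.8 kcal/mol: inside the count's margin of 2.1 kcal/mol.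

By the class's median, -39.3 kcal/mol plus 17.7 kcal/mol, the estimate for this step is -21.6 kcal/mol: a gap of 0.2 kcal/mol to the computed -21.8 kcal/mol, inside the class's margin of 2.0 kcal/mol; here the class's rule comes nearer.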